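`C[BH-:1](C)[O+:2]=[C:6]1CCCC1`

What sits on the reacting atoms? Boron B1 carries two methyl groups and the hydrogen H1, bears a formal negative charge and is bound to oxygen O2. O2 bears a formal positive charge and is double-bonded to C6, a member of a five-membered carbon ring. The reaction as drawn is `C[BH-:1](C)[O+:2]=[C:6]1CCCC1>>C[B:1](C)[O:2][CH:6]1CCCC1`. The step drawn here, read from left to right, is a hydride shift from boron to carbon in the Lewis adduct of a borane and a carbonyl compound. Which bonds have to change? H1-C6 forms, B1-H1 breaks, and C6-O2 drops to a single bond. Both formal charges are gone on the right, and boron ends with three neighbours.

What could be said from these drawings alone? The forecaster reasoned that the two methyl groups would weaken the hold of boron on the hydride. It also reasoned that the positive charge would make C6 an eager acceptor. The forecaster thought that the cyclic passage of the hydride would carry a cost. It argued that the charge separation quenched on the way would keep that cost in check. For the overall energy, the forecaster reasoned that the step would trade a boron-hydrogen bond and the carbonyl pi bond for a carbon-hydrogen bond and a very strong boron-oxygen bond. It expected the loss of charge separation to push the same way.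

Before any number can be trusted, its terms must be fixed: barriers are counted from the reactant at its lowest located minimum; unless something else is named they are given in electronic energy, in the gas phase, at ωB97M-V/def2-TZVP//B3LYP-D3(BJ)/def2-SVP. On that footing the calculation gives a barrier of 12.2 kcal/mol in electronic energy above the reactant at its lowest located minimum at ωB97M-V/def2-TZVP//B3LYP-D3(BJ)/def2-SVP in the gas phase. The blind forecast of 9.0 kcal/mol for the barrier in electronic energy above the reactant at its lowest located minimum at ωB97M-V/def2-TZVP//B3LYP-D3(BJ)/def2-SVP in the gas phase came out 3.2 kcal/mol too low.

Is bare electronic energy the whole answer? Zero-point energy is the vibrational energy that a molecule keeps even in its lowest vibrational state. Including it brings a barrier of 11.7 kcal/mol in electronic energy with zero-point energy above the reactant at its lowest located minimum at ωB97M-V/def2-TZVP//B3LYP-D3(BJ)/def2-SVP in the gas phase. What of the thermal terms? Enthalpy offers a barrier of 11.3 kcal/mol in enthalpy above the reactant at its lowest located minimum at ωB97M-V/def2-TZVP//B3LYP-D3(BJ)/def2-SVP in the gas phase. Free energy then supplies a barrier of 12.6 kcal/mol in free energy (harmonic, 1 atm) above the reactant at its lowest located minimum at ωB97M-V/def2-TZVP//B3LYP-D3(BJ)/def2-SVP in the gas phase. Does the standard state matter? The calculation reports a barrier of 12.6 kcal/mol in free energy (harmonic, 1 M) above the reactant at its lowest located minimum at ωB97M-V/def2-TZVP//B3LYP-D3(BJ)/def2-SVP in the gas phase. And how much hangs on the low modes? Their treatment after Grimme yields a barrier of 12.2 kcal/mol in free energy (low modes after Grimme, 1 atm) above the reactant at its lowest located minimum at ωB97M-V/def2-TZVP//B3LYP-D3(BJ)/def2-SVP in the gas phase. The same treatment at the other standard state yields a barrier of 12.2 kcal/mol in free energy (low modes after Grimme, 1 M) above the reactant at its lowest located minimum at ωB97M-V/def2-TZVP//B3LYP-D3(BJ)/def2-SVP in the gas phase.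

One question remains about the count: where does it start? The minimum at the reactant end of the path is a starting point of its own, and from it the climb comes out as a barrier of 12.2 kcal/mol in electronic energy above the minimum at the reactant end of the path at ωB97M-V/def2-TZVP//B3LYP-D3(BJ)/def2-SVP in the gas phase.

Where does the step lead? The path closes with a reaction energy of -37.2 kcal/mol in electronic energy between the minima at the two ends of the path at ωB97M-V/def2-TZVP//B3LYP-D3(BJ)/def2-SVP in the gas phase. The geometry method reports a reaction energy of -37.2 kcal/mol in electronic energy between the minima at the two ends of the path at B3LYP-D3(BJ)/def2-SVP in the gas phase. The separate molecules show a reaction energy of -38.0 kcal/mol in electronic energy between the separate, relaxed molecules of the two sides at ωB97M-V/def2-TZVP//B3LYP-D3(BJ)/def2-SVP in the gas phase. The blind forecast of -38.0 kcal/mol for the reaction energy in electronic energy between the separate, relaxed molecules of the two sides at ωB97M-V/def2-TZVP//B3LYP-D3(BJ)/def2-SVP in the gas phase came out exactly right, which counts as a hit.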